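`COC(=O)[C:9]#[N+:7][N-:3]C.FC(F)(F)[C:2]#[CH:4]`

C9-C4 and N3-C2 are the two bonds that have to be made in `COC(=O)[C:9]#[N+:7][N-:3]C.FC(F)(F)[C:2]#[CH:4]>>COC(=O)[c:9]1[n:7][n:3](C)[c:2](C(F)(F)F)[cH:4]1`. As drawn, from left to right, this step is a 1,3-dipolar cycloaddition of a nitrile imine to an alkyne.

What does the molecule with the two nitrogen atoms bring? The reactant `C[N-:3][N+:7]#[C:9]C(=O)OC` has a chain of three atoms, C9, N7 and N3, with a formal positive charge on N7 and a formal negative charge on N3. C9-N7 is drawn as a triple bond and N7-N3 as a single bond. N3 bears a methyl group, and C9 bears a methyl ester group, attached through its carbonyl carbon.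

What is its partner? The reactant `[CH:4]#[C:2]C(F)(F)F` is a terminal alkyne, with C4-C2 as its triple bond. C2 bears a trifluoromethyl group and C4 a hydrogen atom.

Which end meets which? C9, with the ester group, is joined to C4, the carbon with the hydrogen atom. N3, with the methyl group, is joined to C2, the carbon with the trifluoromethyl group. The reaction as drawn shows this one pairing.

What becomes of the bonds already present? No bond has to be broken outright. C9-N7 and C4-C2 stand as triple bonds on the left, and on the right each is a bond of the new ring. The two nitrogen atoms stay joined to each other.

What is new in the product? The product `COC(=O)[c:9]1[cH:4][c:2](C(F)(F)F)[n:3](C)[n:7]1` is a neutral pyrazole, whose ring holds N3, N7, C9, C4 and C2, and the formal charges are gone.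

At the saddle point the reacting atoms form a ring of five atoms.

Counted from the complex of the two partners: electronic energies, gas phase, geometries from B3LYP-D3(BJ)/def2-SVP throughout. The barriers here count from the complex to which the two molecules first bind: at B3LYP-D3(BJ)/def2-SVP it lies 6.4 kcal/mol below them, and from them the barrier would read -1.2 kcal/mol, a negative number. The depth of the complex is no sharp number here: in a double-zeta basis close partners borrow each other's basis functions, and that lowers both the complex and the transition state by a few kcal/mol against the separated molecules.

At B3LYP-D3(BJ)/def2-SVP this step's barrier is 5.2 kcal/mol, at B3LYP-D3(BJ)/def2-TZVP 6.6 kcal/mol: a move by +1.4 kcal/mol. That move has a median of +0.8 kcal/mol in its class (153 steps computed alike) and runs from 0.0 kcal/mol to +1.3 kcal/mol in eight of ten: this step lies over the upper end of that span. What to allow for on a next step of this class computed alike: 0.8 kcal/mol around the barrier at B3LYP-D3(BJ)/def2-SVP with the class's median added, as in eight of ten or more of these steps. For this step too the sum came within the allowance: 6.0 kcal/mol, 0.6 kcal/mol from its barrier at B3LYP-D3(BJ)/def2-TZVP; that allowance is the span's longer side: a step can lie beyond the nearer end of the span and within the allowance; with nothing added the two barriers lie 1.4 kcal/mol apart; this step is itself among the 153 steps counted.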